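Student: When someone quotes "the barrier" of this cycloaddition, which number do they mean?

Let us begin with the structures as drawn. The diene `CC(=O)O[C:3]([CH:8]=[CH2:7])=[CH2:6]` carries an acetoxy group on its inner carbon C3, which lies between the methylene end C6 and the vinyl carbons C8 and C7. The other molecule, `O=C/[CH:9]=[CH:1]/Cl`, has an aldehyde group on C9 and a chlorine on C1. The bond C7-C1 forms and the bond C6-C9 forms, so a cyclohexene closes, `CC(=O)O[C:3]1=[CH:8][CH2:7][C@H:1](Cl)[C@@H:9](C=O)[CH2:6]1`. In it C8-C3 rises to a double bond, while C7-C8, C3-C6 and C1-C9 each drop to a single bond. At the saddle point the reacting atoms make a ring of six atoms, in the exo shape, with the aldehyde's carbonyl group s-cis to the C1-C9 double bond.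

The forecaster reasoned that the ester oxygen on C3 pushes density toward C6. It reasoned that the aldehyde makes C9 the accepting end, and that the chlorine polarises the double bond the same way, but it was mistaken about C9: the aldehyde makes the far carbon, C1, the accepting end. On the forecaster's mistaken premise, the pairing of ends should bring the barrier below that of an unactivated pair. The forecaster thought that the exo shape and the s-cis enal would each add a small penalty. For the reaction energy it expected the usual release from trading two pi bonds for two sigma bonds, and it expected the neighbouring chlorine and aldehyde and the lost conjugation of the enal to temper that.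

One convention before any energy: unless something else is named, an energy here is an electronic energy at ωB97M-V/def2-TZVP on geometries from B3LYP-D3(BJ)/def2-SVP in the gas phase, and a barrier is counted from the separated molecules. For this saddle point the calculation gives a barrier in electronic energy above the separated molecules at ωB97M-V/def2-TZVP//B3LYP-D3(BJ)/def2-SVP in the gas phase that comes to 17.4 kcal/mol. On the height of the climb, the blind forecast of 17.0 kcal/mol for the barrier in electronic energy above the separated molecules at ωB97M-V/def2-TZVP//B3LYP-D3(BJ)/def2-SVP in the gas phase came out 0.4 kcal/mol too low, which counts as a hit. The blind forecast of -36.0 kcal/mol for the reaction energy in electronic energy between the separate, relaxed molecules of the two sides at ωB97M-V/def2-TZVP//B3LYP-D3(BJ)/def2-SVP in the gas phase came out 14.6 kcal/mol too high.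

Now change the kind of energy and leave the rest alone. With vibrations counted at their ground level, going from electronic energy to electronic energy with zero-point energy at B3LYP-D3(BJ)/def2-SVP in the gas phase raises the barrier, counted from the separated molecules, by 1.6 kcal/mol. The enthalpy of activation is the difference in enthalpy between the transition state and the starting molecules, thermal energy included. For that quantity, going from electronic energy to enthalpy at B3LYP-D3(BJ)/def2-SVP in the gas phase moves the barrier, counted from the separated molecules, by 0.8 kcal/mol, which counts as about the same. The next step is of another size: going from electronic energy to free energy (harmonic, 1 atm) at B3LYP-D3(BJ)/def2-SVP in the gas phase raises the barrier, counted from the separated molecules, by 15.5 kcal/mol. With the low modes treated differently one finds a barrier in free energy (low modes after Grimme, 1 atm) above the separated molecules at ωB97M-V/def2-TZVP//B3LYP-D3(BJ)/def2-SVP in the gas phase that comes to 33.2 kcal/mol. Changing the standard state leaves a barrier in free energy (harmonic, 1 M) above the separated molecules at ωB97M-V/def2-TZVP//B3LYP-D3(BJ)/def2-SVP in the gas phase that comes to 30.9 kcal/mol.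

Finally, keep the geometries and change the level: on the geometries optimised at B3LYP-D3(BJ)/def2-SVP, the saddle point's and those of the minima on both sides, the barrier in electronic energy above the separated molecules in the gas phase comes to 10.8 kcal/mol at B3LYP-D3(BJ)/def2-SVP, 14.6 kcal/mol at M06-2X/6-311+G(d,p), 17.0 kcal/mol at M06-2X/def2-TZVP, 12.5 kcal/mol at PBE0-D3(BJ)/def2-TZVP and 17.4 kcal/mol at ωB97M-V/def2-TZVP.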